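Bonds to make and break in `CC(C)C1([S@@H+:1][SiH2-:7])CC1>>CC(C)C1([S:1][SiH3:7])CC1`: Si7-H1 has to form and S1-H1 has to break. As drawn, from left to right, this step is a shift of a hydrogen from sulfur to silicon in the Lewis adduct of a silylene with a single thiol molecule, the second half of the insertion into the S-H bond, computed in the gas phase. The reactant carries two formal charges on neighbouring atoms: S1 is positive, Si7 negative, and the molecule as a whole is neutral. S1 has three bonds, to H1, to Si7 and to a quaternary carbon of a three-membered carbon ring. That ring carbon also bears an isopropyl group, and the other two ring atoms are methylene carbons. Si7 bears two hydrogens besides its bond to S1. The product is free of formal charges: S1 is bonded to just the ring carbon and Si7, and Si7 bears three hydrogens, the former H1 among them. Barriers from the reactant at its lowest located minimum, in electronic energy, in the gas phase, on geometries optimised at B3LYP-D3(BJ)/def2-SVP. +1.2 kcal/mol: by so much this step's barrier moves from M06-2X/def2-TZVP, 19.2 kcal/mol, to ωB97M-V/def2-TZVP, 20.4 kcal/mol. The class's own record, 141 steps computed alike: a median move of +1.0 kcal/mol, eight of ten from +0.7 kcal/mol to +1.3 kcal/mol: this step lies inside that span. For a next step computed alike, put the ωB97M-V/def2-TZVP barrier at the M06-2X/def2-TZVP barrier plus the class's median, allowance 0.3 kcal/mol: it held in eight of ten or more of these steps. Before anything is added, this step's two barriers stand 1.2 kcal/mol apart; the class's median added gives a sum of 20.2 kcal/mol, 0.2 kcal/mol away: within the allowance. This step belongs to the 141 steps counted.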